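In `[H]/N=[C:6](\C)[CH:2](/[CH:1]=[CH:9]\[NH2:4])[NH2:3]>>[H]/[N:4]=[CH:9]/[CH:1]=[CH:2]\[NH2:3].[H]/N=[CH:6]\C`, C6 carries a methyl group and a doubly bonded imine nitrogen, and its neighbour C2 carries one hydrogen, the amino group of N3 and the alkene carbon C1, whose partner C9 bears a second amino group, that of N4 with its hydrogen H4. The class of this step gathers steps that start from one molecule, drawn from a public data set and recomputed alike, in each of which, as here, a carbon-hydrogen bond forms, a carbon-carbon bond breaks, a hydrogen-nitrogen bond breaks, a carbon-carbon single bond becomes a double bond, a carbon-nitrogen single bond becomes a double bond and a carbon-carbon double bond becomes a single bond. Of a structure only the changing bonds, and which of them have an atom in common, decide on membership; 9 non-hydrogen atoms is the largest member's size. The reactant is one open-chain molecule with two amino groups and one imine group, and the products are two molecules. H4 passes from nitrogen to carbon: N4-H4 breaks and C6-H4 forms. C6-C2 breaks, and this separates the two products. Along the chain, C9-N4 rises to a double bond, C9-C1 drops to a single bond and C1-C2 rises to a double bond. At the saddle point, six of the named atoms, C6, C2, C1, C9, N4 and H4, form a ring, and N3 lies outside it. The chain product has a new imine end, where N4 bears one hydrogen, and a new alkene, where C2 bears the amino group of N3 and one hydrogen. The other product is an imine in which C6 now bears the former H4 beside its methyl group. Gas phase, electronic energies, barriers from the minimum at the reactant end of the path; the geometries come from B3LYP-D3(BJ)/def2-SVP. This step's barrier is 50.1 kcal/mol at B3LYP/def2-SVP and 49.9 kcal/mol at B3LYP-D3(BJ)/def2-SVP: it moves by -0.2 kcal/mol. In its class, 30 steps computed alike, the same change comes to -0.5 kcal/mol in the median and to between -1.4 kcal/mol and 0.0 kcal/mol in eight of ten: this step lies inside that span. The class's median move is small, -0.5 kcal/mol, so it is the allowance that counts; what carries over to a next step computed alike is the barrier at B3LYP/def2-SVP plus the class's median, with an allowance of 0.9 kcal/mol, as an estimate of the barrier at B3LYP-D3(BJ)/def2-SVP: it held in eight of ten or more of these steps. Two distances for this step: 0.2 kcal/mol between its barriers at B3LYP/def2-SVP and at B3LYP-D3(BJ)/def2-SVP as they stand, 0.3 kcal/mol once the median is added (49.6 kcal/mol): the latter is within the allowance; here the barrier at B3LYP/def2-SVP taken as it is lies nearer than the sum. This step is one of the 30 steps counted. This step's barrier is better taken from ωB97M-V/def2-TZVP, which on the same geometries gives 58.5 kcal/mol.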